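What can be read off the drawings alone? The nitroso compound `C[N:8]=[O:7]` carries a methyl group on N8, and N8 is doubly bonded to O7. Guanidine, `N=[C:9](N)[NH2:2]`, has its carbon C9 surrounded by three nitrogens: an imino nitrogen, an amino group that stays where it is, and the amino nitrogen N2. In the product `[H]/N=[C:9](/N)[O:7][N:8](C)[NH2:2]` the amino group N2 sits on N8, and O7 sits on C9. Written out, N8-N2 forms, O7-C9 forms and C9-N2 breaks. The drawn double bond N8-O7 drops to a single bond. The reacting atoms N8, O7, C9 and N2 make a ring of four atoms at the transition state.

What would one guess with nothing further in hand? The forecaster reasoned that N8 is the electrophilic end of the nitroso group, and mistook N2 for the natural nucleophile of guanidine, which is in fact the imino nitrogen. The forecaster thought C9 a poor electrophile because its three nitrogens feed electron density into it, so it expected that O7 could not open the reaction. It therefore expected N2 to reach for N8 at the outset, with the exchange at carbon to come afterwards. The forecaster inferred that the path would look like two stages. The forecaster argued that the four-membered ring should give poor overlap, that a strong carbon-nitrogen bond would have to be given up, and that the nitroso double bond would be sacrificed; on this reasoning it guessed its barrier. The transition state was expected to sit midway, which the forecaster called central.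

Before any of this can be tested, two conventions have to be known. On the energies: barriers are counted from the complex of the two partners; unless something else is named they are given in electronic energy, in the gas phase, at B3LYP-D3(BJ)/def2-SVP. On the electronic measures, the charges are IAO charges and the bond orders are of Wiberg's kind, in the IAO basis.

Where do the four ring atoms stand at the reactant end of the stretch, and what has it cost to bring them there? 2% into the stretch of the path in which the bonds change, the electronic energy at B3LYP-D3(BJ)/def2-SVP in the gas phase stands at 14.7 kcal/mol above the complex of the two partners; N8-N2 is 2.15 Å long (bond order 0.16), O7-C9 is 2.53 Å long (0.01), C9-N2 is 1.40 Å long (1.06).

Which contact moves from here? The sequence is settled by following each bond: the blind forecast that N8-N2 would change before O7-C9 along the path holds: along the path N8-N2 changes before O7-C9. The companion question concerns the bond that has to go, and there along the path C9-N2 lags behind N8-N2.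

Where along the stretch is the top? The transition state comes at 56% of the stretch of the path in which the bonds change. As to its position, the blind forecast that the transition state would be central holds: judged by how far the bond changes have come, the transition state is central.

How high is that top? For the saddle point the calculation finds a barrier of 55.8 kcal/mol in electronic energy above the complex of the two partners at B3LYP-D3(BJ)/def2-SVP in the gas phase. A second treatment on the same geometry returns a barrier of 54.4 kcal/mol in electronic energy above the complex of the two partners at ωB97M-V/def2-TZVP//B3LYP-D3(BJ)/def2-SVP in the gas phase. Concerning the height, the blind forecast of 45.0 kcal/mol for the barrier in electronic energy above the complex of the two partners at B3LYP-D3(BJ)/def2-SVP in the gas phase came out 10.8 kcal/mol too low.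

What remains to be looked at beyond the top is the exchange at C9, with O7 on one side and N2 on the other. 76% into the stretch of the path in which the bonds change, the electronic energy at B3LYP-D3(BJ)/def2-SVP in the gas phase stands at 46.9 kcal/mol above the complex of the two partners; N8-N2 is 1.41 Å long (bond order 1.02), O7-C9 is 1.68 Å long (0.66), C9-N2 is 1.88 Å long (0.33).

Does the energy profile show a division into separate parts? The blind forecast that the path would run in two stages does not hold: the path runs in one stage.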